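The forecaster had no number of the calculation, no energy and no length. What it could see was the drawn reaction, `O=[N+]([O-])c1cccc([C:2]2=[CH:8][C@H:9]3O[C@@H:4]2[CH:6]=[CH:1]3)c1>>O=[N+]([O-])c1cccc([C:2]#[CH:8])c1.o1[cH:9][cH:1][cH:6][cH:4]1`, along with the bonds that change, the level and the medium. The step drawn here, read from left to right, is a retro-Diels-Alder loss of an alkyne from a 7-oxanorbornadiene to a furan.

What do the structures show by themselves? C2 carries the nitrophenyl ring and is double-bonded to C8, which bears one hydrogen. C8 is joined to C9, C9 to C1, C1 by a double bond to C6, C6 to C4, and C4 back to C2. An oxygen atom bridges C9 and C4. Two carbon-carbon bonds break, C9-C8 and C4-C2. The alkyne leaves with C2 and C8, and the drawing has C2-C8 double on the left and triple on the right. The other four carbons stay on the oxygen as a furan ring, so C9-C1 and C6-C4 rise to double bonds and C1-C6 drops to a single bond. The two alkyne carbons are thus unlike ends: one carries the aryl ring, the other a hydrogen.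

How high should the step be? The forecaster reasoned that the oxygen bridge and the furan to be gained should lower the barrier below that of a carbocyclic analog. Breaking two sigma bonds to reach an alkyne should still keep the cost up.

Which bond should stretch further? The forecaster reasoned that C4-C2 should run ahead because C2 could delocalize the developing character into the aryl ring. C9-C8 was expected to stay the shorter because it reaches an unsubstituted terminal carbon. The forecaster assumed that the ring should constrain both bonds and keep the gap mild. Both were expected to stretch beyond a normal single bond and to stop short of full separation.

Where should the transition state lie? The forecaster reasoned that the step should cost energy overall because the furan should only partly repay the two sigma bonds lost. It concluded that the transition state should be central.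

How high does the step climb? Barriers are counted from the reactant at its lowest located minimum; unless something else is named they are given in electronic energy, in the gas phase, at PBE0-D3(BJ)/def2-TZVP//B3LYP-D3(BJ)/def2-SVP. On the geometries optimised at B3LYP-D3(BJ)/def2-SVP, the saddle point's and those of the minima on both sides, the barrier in electronic energy above the reactant at its lowest located minimum in the gas phase comes to 34.9 kcal/mol at B3LYP-D3(BJ)/def2-SVP, 39.8 kcal/mol at M06-2X/6-31G(d), 37.5 kcal/mol at M06-2X/def2-TZVP, 41.5 kcal/mol at ωB97X-D/6-311+G(d,p) and 39.1 kcal/mol at PBE0-D3(BJ)/def2-TZVP. The blind forecast of 31.0 kcal/mol for the barrier in electronic energy above the reactant at its lowest located minimum at PBE0-D3(BJ)/def2-TZVP//B3LYP-D3(BJ)/def2-SVP in the gas phase lies 8.1 kcal/mol under the calculated value. For the step as a whole the calculation has an 18.8 kcal/mol reaction energy in electronic energy between the separate, relaxed molecules of the two sides at PBE0-D3(BJ)/def2-TZVP//B3LYP-D3(BJ)/def2-SVP in the gas phase.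

What shape does the path take? The path has a single stage.

How long are the breaking bonds at the saddle point? Take C9-C8 to start with. Along the path the calculation has C9-C8 at 1.55 Å at the reactant end of the path and C9-C8 at 1.93 Å at the transition state. The forecast of 2.15 Å for C9-C8 is 0.22 Å longer than the calculated value.

The bond on the aryl-bearing carbon comes next. On the same path stand C4-C2 at 1.56 Å at the reactant end of the path and C4-C2 at 2.40 Å at the transition state. The forecast of 2.25 Å for C4-C2 is 0.15 Å shorter than the calculated value and counts as a hit. C4-C2 at the transition state, 2.40 Å, is longer than C9-C8, 1.93 Å. The gap between the two bonds is wider than the forecaster expected.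

How much bonding remains in these two bonds, and what do the bonds around them look like? The charges are IAO charges and the bond orders are of Wiberg's kind, in the IAO basis, at B3LYP-D3(BJ)/def2-SVP. The saddle point carries a bond order of 0.52 for C9-C8 at the transition state and a bond order of 0.28 for C4-C2. Among the carbons of the coming furan stand a bond order of 1.24 for C9-C1, a bond order of 1.35 for C6-C4 and a bond order of 1.54 for C1-C6. The alkyne unit has a bond order of 2.34 for C2-C8.

How far has each breaking bond come, and where does that leave the transition state? C9-C8 has made 47% of its change in bond order, while C4-C2 has made 71% of its change in bond order. Along the path C9-C8 lags behind C4-C2. On average the two breaking bonds stand at 59% of their change in bond order at the transition state. The blind forecast that the transition state would be central holds: the transition state is central.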